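A: Read `CC[S@@:5](=O)[O:3][CH2:9][C:6]#[C:8]CC(=O)OC>>CC[S@@:5](=O)(=[O:3])[C:8](CC(=O)OC)=[C:6]=[CH2:9]` by its bonds: C8-S5 has to form and C9-O3 has to break.

B: Where do those two bonds sit in the chain?

A: C9 is the methylene end, and it carries O3 on the left. C8 is the alkyne carbon bearing the ester side chain, and sulfur has to reach it. O3 stays on sulfur, and O3-S5 rises to a double bond. C6-C9 rises to a double bond as well. C8-C6 is drawn triple on the left and double on the right. At the transition state the reacting atoms form a ring of five atoms.

A: The step drawn here, read from left to right, is a [2,3] rearrangement of a propargyl sulfinate to an allenyl sulfone.

B: What is open, then? How high does the saddle point stand? Which kind of energy do we quote, and counted from which zero?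

A: Take the plain case as the base. Unless the sentence names something else, read every energy as electronic energy at ωB97M-V/def2-TZVP on geometries from B3LYP-D3(BJ)/def2-SVP in the gas phase and every barrier as measured from the reactant at its lowest located minimum. The calculation finds a 27.2 kcal/mol barrier in electronic energy above the reactant at its lowest located minimum at ωB97M-V/def2-TZVP//B3LYP-D3(BJ)/def2-SVP in the gas phase for the saddle point.

B: That is the bare electronic energy. What does the zero-point term do?

A: Counting it, the step has a 26.8 kcal/mol barrier in electronic energy with zero-point energy above the reactant at its lowest located minimum at ωB97M-V/def2-TZVP//B3LYP-D3(BJ)/def2-SVP in the gas phase. The barrier, counted from the reactant at its lowest located minimum, moves by 0.4 kcal/mol when electronic energy with zero-point energy takes the place of electronic energy at B3LYP-D3(BJ)/def2-SVP in the gas phase: the two values count as about the same.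

B: What comes next, and what is it, exactly?

A: The enthalpy of activation is the enthalpy of the transition state minus the enthalpy of the reactant, each being electronic energy plus zero-point and thermal terms. For this saddle point the calculation has a 26.1 kcal/mol barrier in enthalpy above the reactant at its lowest located minimum at ωB97M-V/def2-TZVP//B3LYP-D3(BJ)/def2-SVP in the gas phase.

B: And free energy, with every mode treated as harmonic?

A: That treatment brings a 28.7 kcal/mol barrier in free energy (harmonic, 1 atm) above the reactant at its lowest located minimum at ωB97M-V/def2-TZVP//B3LYP-D3(BJ)/def2-SVP in the gas phase.

B: What happens with the low modes treated after Grimme?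

A: Then the step carries a 28.0 kcal/mol barrier in free energy (low modes after Grimme, 1 atm) above the reactant at its lowest located minimum at ωB97M-V/def2-TZVP//B3LYP-D3(BJ)/def2-SVP in the gas phase. The barrier, counted from the reactant at its lowest located minimum, moves by 0.8 kcal/mol when free energy (low modes after Grimme, 1 atm) takes the place of electronic energy at B3LYP-D3(BJ)/def2-SVP in the gas phase: the two values count as about the same.

B: Now the standard state. What does the other one give for each treatment?

A: The harmonic treatment brings a 28.7 kcal/mol barrier in free energy (harmonic, 1 M) above the reactant at its lowest located minimum at ωB97M-V/def2-TZVP//B3LYP-D3(BJ)/def2-SVP in the gas phase. The treatment after Grimme brings a 28.0 kcal/mol barrier in free energy (low modes after Grimme, 1 M) above the reactant at its lowest located minimum at ωB97M-V/def2-TZVP//B3LYP-D3(BJ)/def2-SVP in the gas phase.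

B: All of these start from the reactant at its lowest located minimum. What about the point where the path itself begins?

A: That end of the path is a starting point of its own. The saddle point then has a 23.0 kcal/mol barrier in electronic energy above the minimum at the reactant end of the path at ωB97M-V/def2-TZVP//B3LYP-D3(BJ)/def2-SVP in the gas phase.

B: Where does the step lead?

A: The step has a reaction energy of -15.5 kcal/mol in electronic energy between the minima at the two ends of the path at ωB97M-V/def2-TZVP//B3LYP-D3(BJ)/def2-SVP in the gas phase.

B: And on the level of the geometries?

A: The step shows a reaction energy of -3.2 kcal/mol in electronic energy between the minima at the two ends of the path at B3LYP-D3(BJ)/def2-SVP in the gas phase.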